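The bonds to be broken in `O=C([C@H]1C[C@@H:2]2[C:7](=O)[O:8][C@H:1]1[CH:5]=[CH:4]2)C(F)(F)F>>O=[C:7]=[O:8].O=C([C@H]1C[CH:2]=[CH:4][CH:5]=[CH:1]1)C(F)(F)F` are C2-C7 and C1-O8, and no bond is made between atoms that were apart. C7 is bonded to C2 and O8 to C1, and these two atoms span the six-membered carbon ring that also holds C4 and C5. The trifluoroacetyl group stands on the ring carbon bonded to C1 and stays there. Once the two bonds are broken, C7 and O8 leave as `O=[C:7]=[O:8]`, in which O8-C7 rises to a double bond. In the remaining ring, `O=C([C@@H]1[CH:1]=[CH:5][CH:4]=[CH:2]C1)C(F)(F)F`, C2-C4 and C5-C1 each rise to a double bond, while C4-C5 drops to a single bond. The step drawn here, read from left to right, is a retro-Diels-Alder loss of carbon dioxide from the bicyclic adduct of a 2-pyrone and an alkene.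

The saddle point of this step and the minima on both sides were optimised at B3LYP-D3(BJ)/def2-SVP, and every other level taken up here is a single point on those geometries. How high does the saddle point stand above the reactant, what sign does the reaction energy take, and how far do these numbers differ from level to level? The level here is B3LYP-D3(BJ)/def2-SVP in the gas phase and the kind of energy electronic energy, save where another is named; a barrier is measured from the reactant at its lowest located minimum. On the optimised structures, the step has a barrier of 33.2 kcal/mol in electronic energy above the reactant at its lowest located minimum at B3LYP-D3(BJ)/def2-SVP in the gas phase. For the step as a whole, the calculation finds a reaction energy of -3.6 kcal/mol in electronic energy between the separate, relaxed molecules of the two sides at B3LYP-D3(BJ)/def2-SVP in the gas phase.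

Taking the single points in turn, the step first has a barrier of 30.4 kcal/mol in electronic energy above the reactant at its lowest located minimum at B3LYP-D3(BJ)/def2-TZVP//B3LYP-D3(BJ)/def2-SVP in the gas phase. Going from B3LYP-D3(BJ)/def2-SVP to B3LYP-D3(BJ)/def2-TZVP//B3LYP-D3(BJ)/def2-SVP, in electronic energy in the gas phase, lowers the barrier, counted from the reactant at its lowest located minimum, by 2.8 kcal/mol. The two sides of the reaction stand apart by a reaction energy of -10.2 kcal/mol in electronic energy between the separate, relaxed molecules of the two sides at B3LYP-D3(BJ)/def2-TZVP//B3LYP-D3(BJ)/def2-SVP in the gas phase.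

The next single point returns a barrier of 40.5 kcal/mol in electronic energy above the reactant at its lowest located minimum at ωB97X-D/def2-SVP//B3LYP-D3(BJ)/def2-SVP in the gas phase. Going from B3LYP-D3(BJ)/def2-SVP to ωB97X-D/def2-SVP//B3LYP-D3(BJ)/def2-SVP, in electronic energy in the gas phase, raises the barrier, counted from the reactant at its lowest located minimum, by 7.3 kcal/mol. For the whole step, the same single points yield a reaction energy of -0.5 kcal/mol in electronic energy between the separate, relaxed molecules of the two sides at ωB97X-D/def2-SVP//B3LYP-D3(BJ)/def2-SVP in the gas phase.

With the next single point, the saddle point lies at a barrier of 37.3 kcal/mol in electronic energy above the reactant at its lowest located minimum at ωB97X-D/6-311+G(d,p)//B3LYP-D3(BJ)/def2-SVP in the gas phase. Going from B3LYP-D3(BJ)/def2-SVP to ωB97X-D/6-311+G(d,p)//B3LYP-D3(BJ)/def2-SVP, in electronic energy in the gas phase, raises the barrier, counted from the reactant at its lowest located minimum, by 4.1 kcal/mol. Across the step as a whole, this calculation has a reaction energy of -5.5 kcal/mol in electronic energy between the separate, relaxed molecules of the two sides at ωB97X-D/6-311+G(d,p)//B3LYP-D3(BJ)/def2-SVP in the gas phase.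

On the same structures, the last single point places the saddle point at a barrier of 40.3 kcal/mol in electronic energy above the reactant at its lowest located minimum at ωB97M-V/def2-TZVP//B3LYP-D3(BJ)/def2-SVP in the gas phase. Going from B3LYP-D3(BJ)/def2-SVP to ωB97M-V/def2-TZVP//B3LYP-D3(BJ)/def2-SVP, in electronic energy in the gas phase, raises the barrier, counted from the reactant at its lowest located minimum, by 7.1 kcal/mol. The two sides of the reaction are separated by a reaction energy of -2.5 kcal/mol in electronic energy between the separate, relaxed molecules of the two sides at ωB97M-V/def2-TZVP//B3LYP-D3(BJ)/def2-SVP in the gas phase.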